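`Cl[C:8]([CH:1]=[CH2:5])=[CH2:6].C/[N:9]=[CH:2]/C1OCCO1`

Two bonds have to be made and none broken outright: C6-C2 and C5-N9 are the new ones in `Cl[C:8]([CH:1]=[CH2:5])=[CH2:6].C/[N:9]=[CH:2]/C1OCCO1>>C[N:9]1[CH2:5][CH:1]=[C:8](Cl)[CH2:6][C@H:2]1C1OCCO1`. The rest is a shuffle of existing bonds. C6-C8 drops to a single bond. C1-C5 drops to a single bond. C2-N9 drops to a single bond. C8-C1 rises to a double bond. The atoms N9, C5, C1, C8, C6 and C2 end up as one ring of six, with the chlorine still on C8, the methyl group still on N9 and the ring with two oxygens still on C2. The step drawn here, read from left to right, is a hetero-Diels-Alder reaction of a diene with a heterodienophile. The saddle point in the calculation is exo, with the reacting atoms in a ring of six.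

How high is the hill on the way to that ring? And when somebody quotes the barrier for this one saddle point, which kind of energy is meant, and counted from where?

What follows is electronic energy at ωB97M-V/def2-TZVP on geometries from B3LYP-D3(BJ)/def2-SVP in the gas phase, with each barrier counted from the separated molecules, wherever nothing else is named. On that footing the step faces a 20.3 kcal/mol barrier at ωB97M-V/def2-TZVP//B3LYP-D3(BJ)/def2-SVP in the gas phase, in electronic energy, above the separated molecules.

I plan reactions by free energy, and I want to see each kind of energy on the way there. The opening stop is a 22.8 kcal/mol barrier at ωB97M-V/def2-TZVP//B3LYP-D3(BJ)/def2-SVP in the gas phase, in electronic energy with zero-point energy, above the separated molecules. The next stop is a 21.8 kcal/mol barrier at ωB97M-V/def2-TZVP//B3LYP-D3(BJ)/def2-SVP in the gas phase, in enthalpy, above the separated molecules. Then comes the kind I plan with, a 37.3 kcal/mol barrier at ωB97M-V/def2-TZVP//B3LYP-D3(BJ)/def2-SVP in the gas phase, in free energy (harmonic, 1 atm), above the separated molecules. The low modes get their own treatment in the next figure, a 37.4 kcal/mol barrier at ωB97M-V/def2-TZVP//B3LYP-D3(BJ)/def2-SVP in the gas phase, in free energy (low modes after Grimme, 1 atm), above the separated molecules.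

One choice remains open for any free energy. The standard state of a free energy is the reference concentration of each dissolved species at which that free energy is quoted. Changing that reference gives a 35.4 kcal/mol barrier at ωB97M-V/def2-TZVP//B3LYP-D3(BJ)/def2-SVP in the gas phase, in free energy (harmonic, 1 M), above the separated molecules. With both changes made, the saddle point shows a 35.5 kcal/mol barrier at ωB97M-V/def2-TZVP//B3LYP-D3(BJ)/def2-SVP in the gas phase, in free energy (low modes after Grimme, 1 M), above the separated molecules.

All of this started from two molecules far apart. The two partners also form a complex, and that minimum is a second place to start. The bare figure from this second start is a 22.8 kcal/mol barrier at ωB97M-V/def2-TZVP//B3LYP-D3(BJ)/def2-SVP in the gas phase, in electronic energy, above the complex of the two partners. Its free-energy counterpart is a 27.2 kcal/mol barrier at ωB97M-V/def2-TZVP//B3LYP-D3(BJ)/def2-SVP in the gas phase, in free energy (harmonic, 1 atm), above the complex of the two partners. The low-mode treatment on the reference concentration gives a 26.3 kcal/mol barrier at ωB97M-V/def2-TZVP//B3LYP-D3(BJ)/def2-SVP in the gas phase, in free energy (low modes after Grimme, 1 M), above the complex of the two partners.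

How far apart do the two zeros lie? Counted from the complex of the two partners the barrier in electronic energy at B3LYP-D3(BJ)/def2-SVP in the gas phase is 5.5 kcal/mol higher than counted from the separated molecules. The depth of the complex is no sharp number here: in a double-zeta basis close partners borrow each other's basis functions, and that lowers both the complex and the transition state by a few kcal/mol against the separated molecules.

That leaves the other end of the path, the finished ring.

The step has a -29.1 kcal/mol reaction energy at B3LYP-D3(BJ)/def2-SVP in the gas phase, in electronic energy, between the minima at the two ends of the path.

It also has a -30.6 kcal/mol reaction energy at ωB97M-V/def2-TZVP//B3LYP-D3(BJ)/def2-SVP in the gas phase, in electronic energy, between the minima at the two ends of the path.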